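`Cl/C=C(Cl)/[CH:8]=[CH:1]\[CH:7]=[CH:5]/[CH3:4]`

Two bonds carry this step, H4-C8 forms and H4-C4 breaks, in `Cl/C=C(Cl)/[CH:8]=[CH:1]\[CH:7]=[CH:5]/[CH3:4]>>Cl/C=C(\Cl)[CH2:8]/[CH:1]=[CH:7]\[CH:5]=[CH2:4]`. Read the drawing atom by atom. C4 is a methyl carbon holding H4 at one end of the chain C4, C5, C7, C1, C8, and C8 at the other end is bonded to a chlorinated alkene unit that stays as drawn. The hydrogen has to travel from one end of that chain to the other. C4-C5 rises to a double bond and C7-C1 rises to a double bond, while C5-C7 drops to a single bond and C1-C8 drops to a single bond.

The step drawn here, read from left to right, is a [1,5]-sigmatropic hydrogen shift.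

What has to be known before anyone quotes a barrier for this shift? How high does the saddle point stand above the reactant? Does that height stay put when the bare electronic energy gives way to other kinds of energy? Does it stay put when the same geometries go to other levels? And where does the step end?

A number needs its convention beside it: energies are given in electronic energy at ωB97M-V/def2-TZVP//B3LYP-D3(BJ)/def2-SVP in the gas phase, unless something else is named, and a barrier is counted from the reactant at its lowest located minimum. On that footing the calculation finds a 39.5 kcal/mol barrier in electronic energy above the reactant at its lowest located minimum at ωB97M-V/def2-TZVP//B3LYP-D3(BJ)/def2-SVP in the gas phase.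

Is that bare figure the whole answer? A sceptic asks next about the vibrations. With zero-point energy the step shows a 36.7 kcal/mol barrier in electronic energy with zero-point energy above the reactant at its lowest located minimum at ωB97M-V/def2-TZVP//B3LYP-D3(BJ)/def2-SVP in the gas phase. The same correction can be checked on the geometry's own method: going from electronic energy to electronic energy with zero-point energy at B3LYP-D3(BJ)/def2-SVP in the gas phase lowers the barrier, counted from the reactant at its lowest located minimum, by 2.8 kcal/mol.

Enthalpy is the next kind to ask about, and this saddle point has a 35.8 kcal/mol barrier in enthalpy above the reactant at its lowest located minimum at ωB97M-V/def2-TZVP//B3LYP-D3(BJ)/def2-SVP in the gas phase.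

What of free energy? The harmonic treatment brings a 38.2 kcal/mol barrier in free energy (harmonic, 1 atm) above the reactant at its lowest located minimum at ωB97M-V/def2-TZVP//B3LYP-D3(BJ)/def2-SVP in the gas phase. Handling the low modes after Grimme brings a 37.8 kcal/mol barrier in free energy (low modes after Grimme, 1 atm) above the reactant at its lowest located minimum at ωB97M-V/def2-TZVP//B3LYP-D3(BJ)/def2-SVP in the gas phase.

A standard state says at which reference concentration or pressure a free energy is counted; for dissolved species that reference is a fixed molar concentration.

On that reference the harmonic treatment comes to a 38.2 kcal/mol barrier in free energy (harmonic, 1 M) above the reactant at its lowest located minimum at ωB97M-V/def2-TZVP//B3LYP-D3(BJ)/def2-SVP in the gas phase, and the Grimme treatment comes to a 37.8 kcal/mol barrier in free energy (low modes after Grimme, 1 M) above the reactant at its lowest located minimum at ωB97M-V/def2-TZVP//B3LYP-D3(BJ)/def2-SVP in the gas phase.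

Does the method behind the number matter as well? Keep the geometries and change the energy evaluation alone: on the geometries optimised at B3LYP-D3(BJ)/def2-SVP, the saddle point's and those of the minima on both sides, the barrier in electronic energy above the reactant at its lowest located minimum in the gas phase comes to 37.2 kcal/mol at B3LYP-D3(BJ)/def2-SVP, 42.0 kcal/mol at B3LYP/6-31G(d), 36.4 kcal/mol at PBE0-D3(BJ)/def2-TZVP, 40.2 kcal/mol at ωB97X-D/def2-TZVP and 39.5 kcal/mol at ωB97M-V/def2-TZVP. Each entry can then be held against the geometry's own method. For the smaller basis, going from B3LYP-D3(BJ)/def2-SVP to B3LYP/6-31G(d)//B3LYP-D3(BJ)/def2-SVP, in electronic energy in the gas phase, raises the barrier, counted from the reactant at its lowest located minimum, by 4.8 kcal/mol (this shift includes the effect of dropping the dispersion correction). The next comparison runs the same way: going from B3LYP-D3(BJ)/def2-SVP to PBE0-D3(BJ)/def2-TZVP//B3LYP-D3(BJ)/def2-SVP, in electronic energy in the gas phase, moves the barrier, counted from the reactant at its lowest located minimum, by 0.8 kcal/mol, which counts as about the same. The last one remains: going from B3LYP-D3(BJ)/def2-SVP to ωB97X-D/def2-TZVP//B3LYP-D3(BJ)/def2-SVP, in electronic energy in the gas phase, raises the barrier, counted from the reactant at its lowest located minimum, by 3.0 kcal/mol.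

Where does the step lead?

The step has a 4.1 kcal/mol reaction energy in electronic energy between the minima at the two ends of the path at B3LYP-D3(BJ)/def2-SVP in the gas phase.

The path shows a 2.0 kcal/mol reaction energy in electronic energy between the minima at the two ends of the path at ωB97M-V/def2-TZVP//B3LYP-D3(BJ)/def2-SVP in the gas phase.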